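`COC/[CH:2]=[CH:1]/[CH:5]=[CH2:6].C=C[CH:4]=[O:7]`

Six atoms make up the ring of reacting atoms at the saddle point of this case: C2, C1, C5 and C6 of the diene `C=C/C=C/COC`, and C4 and O7 of the aldehyde group of `C=CC=O`. The labelled reaction is `COC/[CH:2]=[CH:1]/[CH:5]=[CH2:6].C=C[CH:4]=[O:7]>>C=C[C@@H:4]1[C@H:2](COC)[CH:1]=[CH:5][CH2:6][O:7]1`. Two bonds form, C2-C4 and C6-O7. Within the diene, C2-C1 drops to a single bond, C5-C6 drops to a single bond, and C1-C5 rises to a double bond. In the aldehyde partner, C4-O7 drops to a single bond, while the vinyl group on C4 stays as drawn and ends up as a substituent of the product `C=C[C@H:4]1[O:7][CH2:6][CH:5]=[CH:1][C@H:2]1COC`. The methoxymethyl group remains on C2. The transition state located for this approach is the endo one.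

What this case offers a review is a single set of optimised structures, the saddle point and the minima on both sides, re-evaluated by single points at five further levels. As for the convention, the level is B3LYP-D3(BJ)/def2-SVP in the gas phase and the energies are given in electronic energy, unless something else is named; a barrier is counted from the separated molecules. Two questions are open. By how much does the barrier differ once another level is applied to these structures? And what values result?

The shifts are taken with the dispersion-free relative of the geometry's own level at the start: set against B3LYP-D3(BJ)/def2-SVP, B3LYP/def2-SVP//B3LYP-D3(BJ)/def2-SVP raises the barrier, counted from the separated molecules, by 9.7 kcal/mol, both in electronic energy in the gas phase. For the next functional with its first basis set, set against B3LYP-D3(BJ)/def2-SVP, M06-2X/6-31G(d)//B3LYP-D3(BJ)/def2-SVP raises the barrier, counted from the separated molecules, by 1.1 kcal/mol, both in electronic energy in the gas phase. With the second basis set, set against B3LYP-D3(BJ)/def2-SVP, M06-2X/def2-TZVP//B3LYP-D3(BJ)/def2-SVP raises the barrier, counted from the separated molecules, by 5.0 kcal/mol, both in electronic energy in the gas phase. Two levels remain. For the one, set against B3LYP-D3(BJ)/def2-SVP, PBE0-D3(BJ)/def2-TZVP//B3LYP-D3(BJ)/def2-SVP raises the barrier, counted from the separated molecules, by 1.3 kcal/mol, both in electronic energy in the gas phase. For the other, set against B3LYP-D3(BJ)/def2-SVP, ωB97X-D/def2-TZVP//B3LYP-D3(BJ)/def2-SVP raises the barrier, counted from the separated molecules, by 7.5 kcal/mol, both in electronic energy in the gas phase.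

The barriers themselves are reviewed in the same order of levels: the barrier in electronic energy above the separated molecules in the gas phase, always with the saddle point and the minima on both sides as optimised at B3LYP-D3(BJ)/def2-SVP, comes to 20.0 kcal/mol at B3LYP-D3(BJ)/def2-SVP, 29.6 kcal/mol at B3LYP/def2-SVP, 21.1 kcal/mol at M06-2X/6-31G(d), 24.9 kcal/mol at M06-2X/def2-TZVP, 21.3 kcal/mol at PBE0-D3(BJ)/def2-TZVP and 27.5 kcal/mol at ωB97X-D/def2-TZVP.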